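I start with the drawing: `FC(F)(F)[C:5]#[N+:4][CH-:7]/[CH:10]=[CH:1]\[CH3:8]>>FC(F)(F)/[CH:5]=[N:4]/[CH:7]=[CH:10]\[CH:1]=[CH2:8]`. On the left, C5 carries the trifluoromethyl group and is triply bonded to N4, which bears the formal plus charge. N4 is joined to C7, which bears the formal minus charge and one hydrogen. C7 is joined to C10, C10 is double-bonded to C1, and C1 carries the methyl carbon C8. H8 is one of the three hydrogens on C8. On the right, the former H8 is bonded to C5, and the chain runs from C5 through N4, C7, C10 and C1 to a methylene end at C8.

As drawn, from left to right, this step is a [1,6] shift of hydrogen from a methyl group, cis to the dipole on the far carbon of the vinyl group, to the nitrile carbon of a C-vinyl nitrile ylide, giving a 2-azatriene.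

So H8-C8 breaks and H8-C5 forms. C8-C1 rises to a double bond, C10-C7 rises to a double bond, C1-C10 drops to a single bond, and C5-N4 drops from a triple to a double bond.

How high is the climb to the saddle point? And which number do I call the barrier, when one saddle point can be quoted in several kinds of energy and from more than one starting point? I take these one at a time.

I fix the convention now: unless something else is named, an energy here is an electronic energy at ωB97M-V/def2-TZVP on geometries from B3LYP-D3(BJ)/def2-SVP in the gas phase and a barrier is counted from the reactant at its lowest located minimum. My reference value is a 16.9 kcal/mol barrier at ωB97M-V/def2-TZVP//B3LYP-D3(BJ)/def2-SVP in the gas phase, in electronic energy, above the reactant at its lowest located minimum.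

Now the kinds of energy. Zero-point energy is the vibrational energy that a molecule keeps even in its lowest vibrational state. With that term in, I arrive at a 14.7 kcal/mol barrier at ωB97M-V/def2-TZVP//B3LYP-D3(BJ)/def2-SVP in the gas phase, in electronic energy with zero-point energy, above the reactant at its lowest located minimum. Enthalpy is the next kind, and I write down a 13.8 kcal/mol barrier at ωB97M-V/def2-TZVP//B3LYP-D3(BJ)/def2-SVP in the gas phase, in enthalpy, above the reactant at its lowest located minimum. Free energy comes next, with a 16.2 kcal/mol barrier at ωB97M-V/def2-TZVP//B3LYP-D3(BJ)/def2-SVP in the gas phase, in free energy (harmonic, 1 atm), above the reactant at its lowest located minimum. The barrier, counted from the reactant at its lowest located minimum, moves by 0.7 kcal/mol when free energy (harmonic, 1 atm) takes the place of electronic energy at B3LYP-D3(BJ)/def2-SVP in the gas phase: the two values count as about the same.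

The low modes are my next item. Treated after Grimme, they give a 15.9 kcal/mol barrier at ωB97M-V/def2-TZVP//B3LYP-D3(BJ)/def2-SVP in the gas phase, in free energy (low modes after Grimme, 1 atm), above the reactant at its lowest located minimum. Then I change the standard state and note a 16.2 kcal/mol barrier at ωB97M-V/def2-TZVP//B3LYP-D3(BJ)/def2-SVP in the gas phase, in free energy (harmonic, 1 M), above the reactant at its lowest located minimum. With both changes made, I note a 15.9 kcal/mol barrier at ωB97M-V/def2-TZVP//B3LYP-D3(BJ)/def2-SVP in the gas phase, in free energy (low modes after Grimme, 1 M), above the reactant at its lowest located minimum.

From where do I count? So far every barrier has stood on the reactant at its lowest located minimum. Another zero is open to me: the path's own end. There I write a 15.0 kcal/mol barrier at ωB97M-V/def2-TZVP//B3LYP-D3(BJ)/def2-SVP in the gas phase, in electronic energy, above the minimum at the reactant end of the path.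

Where does the step lead? The step has a -17.5 kcal/mol reaction energy at B3LYP-D3(BJ)/def2-SVP in the gas phase, in electronic energy, between the minima at the two ends of the path. The step also has a -23.3 kcal/mol reaction energy at ωB97M-V/def2-TZVP//B3LYP-D3(BJ)/def2-SVP in the gas phase, in electronic energy, between the minima at the two ends of the path.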